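In `COC(=O)[C:9]1=[C:7](C(=O)N(C)C)[C@H:6]2[CH:1]=[CH:3][C@@H:8]1O2` the bridgehead carbons C6 and C8 each carry one hydrogen and are linked through the bridging oxygen. Next to C6 stands C7, which bears the dimethylamide group; next to C8 stands C9, which bears the methyl ester group. On the other bridge, C1 and C3 carry hydrogen alone. The step as drawn is `COC(=O)[C:9]1=[C:7](C(=O)N(C)C)[C@@H:6]2O[C@H:8]1[CH:3]=[CH:1]2>>COC(=O)[c:9]1[c:7](C(=O)N(C)C)[cH:6]o[cH:8]1.[CH:1]#[CH:3]`. The step drawn here, read from left to right, is a retro-Diels-Alder loss of an alkyne from a 7-oxanorbornadiene to a furan. C6-C1 and C8-C3 break, and C1 and C3 leave as `[CH:1]#[CH:3]`, with C3-C1 becoming a triple bond. In the ring that stays, C6-C7 and C9-C8 gain double-bond character and C7-C9 drops to a single bond, giving the furan `COC(=O)c1cocc1C(=O)N(C)C`.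

From the structures one would expect the loss of the alkyne to cost energy. The forecaster reasoned that two strong carbon-carbon single bonds would be traded for two extra pi bonds. It expected the new furan ring to repay part of that price. The forecaster reasoned that acetylene would be a poor dienophile. The reverse addition should then carry a barrier of its own. Adding that barrier to the reaction energy would give the height of the saddle point.

The height of the climb is the next question. The level is ωB97M-V/def2-TZVP//B3LYP-D3(BJ)/def2-SVP in the gas phase and the energies are given in electronic energy, unless something else is named; a barrier is counted from the reactant at its lowest located minimum. The bare electronic energy shows a barrier in electronic energy above the reactant at its lowest located minimum at ωB97M-V/def2-TZVP//B3LYP-D3(BJ)/def2-SVP in the gas phase that comes to 42.2 kcal/mol. The blind forecast of 37.0 kcal/mol for the barrier in electronic energy above the reactant at its lowest located minimum at ωB97M-V/def2-TZVP//B3LYP-D3(BJ)/def2-SVP in the gas phase was 5.2 kcal/mol too low.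

This figure belongs to one kind of energy among several. Zero-point energy comes next, with a barrier in electronic energy with zero-point energy above the reactant at its lowest located minimum at ωB97M-V/def2-TZVP//B3LYP-D3(BJ)/def2-SVP in the gas phase that comes to 38.8 kcal/mol. Enthalpy brings a barrier in enthalpy above the reactant at its lowest located minimum at ωB97M-V/def2-TZVP//B3LYP-D3(BJ)/def2-SVP in the gas phase that comes to 39.4 kcal/mol. The free energy of activation is the difference in Gibbs free energy between the saddle point and the reactant. The harmonic treatment gives a barrier in free energy (harmonic, 1 atm) above the reactant at its lowest located minimum at ωB97M-V/def2-TZVP//B3LYP-D3(BJ)/def2-SVP in the gas phase that comes to 38.4 kcal/mol. The molar standard state gives a barrier in free energy (harmonic, 1 M) above the reactant at its lowest located minimum at ωB97M-V/def2-TZVP//B3LYP-D3(BJ)/def2-SVP in the gas phase that comes to 38.4 kcal/mol.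

The geometries can stay fixed while the level of the energy changes. The barrier in electronic energy above the reactant at its lowest located minimum in the gas phase, always with the saddle point and the minima on both sides as optimised at B3LYP-D3(BJ)/def2-SVP, comes to 37.9 kcal/mol at B3LYP-D3(BJ)/def2-SVP, 40.4 kcal/mol at B3LYP/6-31G(d), 39.9 kcal/mol at B3LYP-D3(BJ)/6-31G(d), 43.7 kcal/mol at ωB97X-D/6-311+G(d,p) and 42.2 kcal/mol at ωB97M-V/def2-TZVP.

Continuum solvent models come at the end of this survey. Going from the gas phase to the SMD (solvation model based on density) continuum model of acetonitrile at B3LYP-D3(BJ)/def2-SVP, in electronic energy, raises the barrier, counted from the reactant at its lowest located minimum, by 1.3 kcal/mol, and going from the gas phase to the SMD (solvation model based on density) continuum model of toluene at B3LYP-D3(BJ)/def2-SVP, in electronic energy, raises the barrier, counted from the reactant at its lowest located minimum, by 1.7 kcal/mol.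

What remains is where the step leads. The path has a 13.3 kcal/mol reaction energy in electronic energy between the minima at the two ends of the path at ωB97M-V/def2-TZVP//B3LYP-D3(BJ)/def2-SVP in the gas phase. The separated products show a 19.2 kcal/mol reaction energy in electronic energy between the separate, relaxed molecules of the two sides at ωB97M-V/def2-TZVP//B3LYP-D3(BJ)/def2-SVP in the gas phase. The blind forecast of 13.0 kcal/mol for the reaction energy in electronic energy between the separate, relaxed molecules of the two sides at ωB97M-V/def2-TZVP//B3LYP-D3(BJ)/def2-SVP in the gas phase was 6.2 kcal/mol too low.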